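The case pairs the nitrone `C/[N+:8]([O-:9])=[CH:5]/C1CC1` with the alkene `N#CC[CH:4]=[CH2:3]`. In the nitrone, C5 carries one hydrogen and a cyclopropyl ring and is drawn doubly bonded to N8. N8 bears a methyl group and a formal positive charge, and its neighbour O9 bears the formal negative charge. In the alkene, C3 is an unsubstituted methylene end, whereas C4 carries one hydrogen and a methylene group that leads on to the cyano group. The cyano group is thus one carbon removed from the reacting double bond.

The product `C[N:8]1[O:9][C@@H:4](CC#N)[CH2:3][C@H:5]1C1CC1` is a five-membered ring holding nitrogen and oxygen side by side. Reading reactants against product gives the list of changes. C5-C3 forms. O9-C4 forms. C5-N8 drops to a single bond, and C3-C4 drops to a single bond. The oxygen therefore ends up on the substituted alkene carbon, and the nitrone carbon on the methylene end. The path treated here is the exo one, and it sets the two stereocentres C4 and C5 as drawn.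

The drawn structures leave several matters open. Does the ring close in one passage, or is there a resting point on the way? Where along the bond changes does the saddle point stand? How long are the two new bonds there, and how high is the energy? Where do the two new bonds each reach the middle of their change?

Two conventions are needed. On the bonds, bond orders are Wiberg bond orders in the IAO basis. On the energies, barriers are counted from the complex of the two partners; unless something else is named they are given in electronic energy, in the gas phase, at B3LYP-D3(BJ)/def2-SVP.

As to the form of the profile, the path has a single stage. The place to inspect on it is the saddle point itself, where the two contacts between the partners, carbon to carbon and oxygen to carbon, can be set side by side: at 50% of the stretch of the path in which the bonds change the electronic energy at B3LYP-D3(BJ)/def2-SVP in the gas phase is 15.8 kcal/mol above the complex of the two partners, with C5-C3 at 2.14 Å (bond order 0.42), O9-C4 at 2.09 Å (0.36). On its location the calculation is explicit: judged by how far the bond changes have come, the transition state is central.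

The height of this point is the barrier of the reaction. The path's own level yields a barrier in electronic energy above the complex of the two partners at B3LYP-D3(BJ)/def2-SVP in the gas phase that comes to 15.8 kcal/mol. A single-point energy on the same geometries returns a barrier in electronic energy above the complex of the two partners at ωB97M-V/def2-TZVP//B3LYP-D3(BJ)/def2-SVP in the gas phase that comes to 18.8 kcal/mol.

Each new bond also has a midpoint of its own on the path. For the carbon-carbon bond, C5-C3 is half changed at 54% of the stretch of the path in which the bonds change. For the oxygen-carbon bond, O9-C4 is half changed at 60% of that stretch. These two positions are all that the calculation offers on the matter, and no sequence is read into them.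

What remains is the product end of the stretch, where the question is what lengths and bond orders the two ring bonds have and where the energy stands relative to the starting complex: at 100% of the stretch of the path in which the bonds change the electronic energy at B3LYP-D3(BJ)/def2-SVP in the gas phase is 13.4 kcal/mol below the complex of the two partners, with C5-C3 at 1.60 Å (bond order 0.94), O9-C4 at 1.56 Å (0.87).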